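The bonds to be made and broken can be read off the labelled atoms of the reaction as drawn: `COC(=O)[C:8](/[CH:9]=[N:7]/c1cccc([N+](=O)[O-])c1)=[N+:6]=[N-:2]>>COC(=O)[c:8]1[cH:9][n:7](-c2cccc([N+](=O)[O-])c2)[n:2][n:6]1`. As drawn, from left to right, this step is a ring closure of an alpha-diazoimine to a 1,2,3-triazole. One bond has to be made, N7-N2, and none has to be broken. The other bonds on the list change their order. C9 and N7 are joined by a double bond in the reactant, and N7-C9 drops to a single bond. C9 and C8 are joined by a single bond in the reactant, and C9-C8 rises to a double bond, while C8-N6 drops from a double to a single bond. N6-N2 joins the two nitrogens of the diazo group, and in the product it is a ring bond.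

The reactant is one open-chain molecule, so both ends of the new bond lie within it. C8 is the diazo carbon: it bears the methyl ester group, the diazo group through N6, and C9. N6 carries the formal positive charge, and N2, the terminal nitrogen, carries the formal negative charge. C9 is the imine carbon and bears one hydrogen. N7 is the imine nitrogen and bears an aryl ring with a nitro group in the meta position. N2 and N7 are the two atoms that have to meet.

The product has a new five-membered ring of C8, C9, N7, N2 and N6. In it C8 bears the ester, C9 its hydrogen and N7 the nitrophenyl ring, while N2 and N6 are bare ring nitrogens and the formal charges of the diazo group are gone.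

Geometries from B3LYP-D3(BJ)/def2-SVP; on them electronic energies in the gas phase, barriers from the reactant at its lowest located minimum. At M06-2X/def2-TZVP this step's barrier is 13.0 kcal/mol, at ωB97M-V/def2-TZVP 10.5 kcal/mol: a move by -2.5 kcal/mol. In its class, 65 steps computed alike, the same change comes to -2.4 kcal/mol in the median and to between -3.0 kcal/mol and -1.9 kcal/mol in eight of ten: this step lies inside that span. Add the class's median to a barrier at M06-2X/def2-TZVP: in eight of ten or more of these steps the sum lay within 0.6 kcal/mol of the barrier at ωB97M-V/def2-TZVP; on a next step of the class allow for as much. For this step too the sum came within the allowance: 10.6 kcal/mol, 0.1 kcal/mol from its barrier at ωB97M-V/def2-TZVP; taken as it is, the barrier at M06-2X/def2-TZVP misses that at ωB97M-V/def2-TZVP by 2.5 kcal/mol; this step is itself among the 65 steps counted.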